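Notes to self, drawn structures to begin: `COCC1(COC)Oc2ccc(C#N)cc2[C@@H](Nc2ccc(=S)n(C)n2)[C@@H]1[OH:4].CC(C)[C:9](=O)[n+:5]1ccc(N2CCCC2)cc1.CC(C)C(=O)[O-:1]>>COCC1(COC)Oc2ccc(C#N)cc2[C@@H](Nc2ccc(=S)n(C)n2)[C@@H]1[O:4][C:9](=O)C(C)C.CC(C)C(=O)[OH:1].c1c[n:5]ccc1N1CCCC1`. On the left the substrate has a six-membered ring that holds one oxygen and is fused to a benzene ring with a cyano group. The secondary hydroxyl, O4-H4, sits on a ring carbon. One neighbour of that carbon carries two methoxymethyl groups. The other neighbour carries a secondary amine nitrogen, which links to a second six-membered ring with two adjacent ring nitrogens, one of them methylated, and a carbon-sulfur double bond. In the isobutyryl pyrrolidinopyridinium the carbonyl carbon C9 is bonded to the positive ring nitrogen N5. The isobutyrate has the negative charge, and O1 is the oxygen that matters here. On the right stand the isobutyrate ester at O4, isobutyric acid with the former H4 on O1, and the neutral pyridine ring with its pyrrolidine. Comparing the two sides, O4-C9 forms and H4-O1 forms, while C9-N5 breaks and O4-H4 breaks.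

The drawing shows an acyl transfer from an acyl pyridinium ion to an alcohol, with a carboxylate taking the proton.

The forecaster had the structures, the bonds that change, the method and the questions, but no number. The forecaster reasoned that the reactants in the gas phase would lie as a tight ion pair, and that the pair would give up part of its stabilisation as charge is neutralised. It reasoned that the pyrrolidine nitrogen would make the pyridinium a weaker acyl donor. The branched isobutyryl group and the secondary alcohol should add cost at C9. The forecaster concluded that these costs would give the barrier its height above the ion pair, and that the collapse of charge would help.

The forecaster pictured the transition state as the addition event, with C9 close to tetrahedral. C9-N5 should be clearly stretched there and unbroken, and the pyridine should leave later and easily. The forecaster argued that O4 would need real alkoxide character to attack. A neutral alcohol oxygen should attack poorly, and the carboxylate in the gas phase should be a strong base. H4 should then sit near the centre between O4 and O1, with O4-H4 clearly stretched.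

The neural network potential OrbMol v2 produced both geometries and energies. The potential was built to copy ωB97M-V with def2-TZVPD. A small network taught on like steps at the potential's target DFT level adjusted the electronic energies and left the geometries unchanged. Gas-phase electronic energy is meant, counted from the minimum on the reactant side; in that minimum the molecules form one complex.

Height of the step: the calculation arrives at a 7.1 kcal/mol barrier. The blind forecast of 13.0 kcal/mol for the barrier turned out 5.9 kcal/mol too high. Beside the barrier stands a reaction energy of -18.7 kcal/mol from the first minimum to the last, where the products stay together as one complex. The start is one located arrangement of the partners, in one conformer, which need not be the lowest.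

Now the bonds. GFN2-xTB supplied the Wiberg bond orders. The two bonds that form show O4-C9 with a bond order of 0.31 at the transition state and H4-O1 with a bond order of 0.48. The two bonds that break show C9-N5 with a bond order of 0.81 and O4-H4 with a bond order of 0.35.

In lengths, the new carbon-oxygen bond appears as O4-C9 at 1.96 Å in the transition structure and O4-C9 at 1.37 Å at the path's end. The acid's oxygen-hydrogen bond appears as H4-O1 at 1.18 Å at the transition state and H4-O1 at 0.98 Å at the product end of the path.

For the pyridine nitrogen, the optimised structures have a C9-N5 distance of 1.47 Å at the path's start and C9-N5 at 1.54 Å at the saddle point. The guess of 1.62 Å for C9-N5 proved 0.08 Å too long.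

The hydroxyl bond comes out with O4-H4 at 1.01 Å at the start of the path and O4-H4 at 1.23 Å in the transition structure. The forecast of 1.25 Å for O4-H4 was 0.02 Å too long. The electronic energies include no zero-point energy, while a hydrogen moves in this step. The path ends with the pyridine off the carbon, and a shallow adduct in between cannot be ruled out at the reference level.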